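Two bonds have to break in `O=[N+]([O-])[C:5]1=[CH:7][C@H:9](c2ccccc2)[S:4](=O)(=O)[CH2:3]1>>O=[N+]([O-])[C:5](/[CH:7]=[CH:9]\c1ccccc1)=[CH2:3].O=[S:4]=O`: C9-S4 and C3-S4. Three further bonds change order as drawn: C9-C7 rises to a double bond, C5-C3 rises to a double bond, and C7-C5 drops to a single bond. The drawing adds no link between atoms that start apart.

What does the starting ring hold? The reactant `O=[N+]([O-])[C:5]1=[CH:7][C@H:9](c2ccccc2)[S:4](=O)(=O)[CH2:3]1` has a ring of five atoms, S4, C3, C5, C7 and C9, in that order around it. S4 bears two oxygens and is bonded to the carbons C3 and C9. C3 is a methylene carbon. C5 carries the nitro group and is doubly bonded to C7, which bears one hydrogen. C9 carries the phenyl group and one hydrogen, and it is the one stereocentre of the ring.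

What leaves, and what stays? S4 leaves with both of its oxygens as sulfur dioxide, `O=S=O`. The four carbons stay joined in the chain C3, C5, C7, C9, and that chain is the diene `C=C(/C=C\c1ccccc1)[N+](=O)[O-]`.

Where do the groups end up? The nitro group stays on C5, an inner carbon of the diene, and the phenyl group stays on C9, at one end. C3 is the methylene end at the other. As drawn, C5 and the phenyl group stand cis across C9-C7, and the stereocentre at C9 is gone.

Does any hydrogen move? None does: C3 keeps two hydrogens, C7 one and C9 one, so the whole change lies in the bonds already named. One molecule gives two, and every atom of the reactant is found in one of them.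

How high is the saddle point between these two ends?

No structure was relaxed in a solvent: each number there rests on single points at the gas-phase geometries and is set against the gas phase; energies are electronic, at B3LYP-D3(BJ)/def2-SVP, the barrier counted from the minimum at the reactant end of the path; 0.5 kcal/mol or less counts as about the same.

The calculation gives this step a barrier of 16.8 kcal/mol in the gas phase.

With the conductor-like model, acetonitrile raises the barrier by 2.0 kcal/mol; toluene raises it by 1.2 kcal/mol.

With SMD, acetonitrile raises the barrier by 2.3 kcal/mol; toluene raises it by 1.0 kcal/mol.

The conductor-like model and SMD lie within 0.5 kcal/mol of each other in the barrier, for each solvent.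

Charges are IAO charges.

The labelled atoms are S4 and the ring carbons C3, C5, C7 and C9, and at them C9-S4 and C3-S4 break, C9-C7 and C5-C3 each rise to a double bond, and C7-C5 drops to a single bond.

Signs aside, the labelled atoms bear 0.60 e less charge at the transition state than at the reactant end of the path.

Take 100 steps computed alike whose labelled atoms bear over 0.10 e less charge, signs aside, at the transition state: acetonitrile in the conductor-like model lowers the barrier in 31 of them, leaves it about the same in 35 and raises it in 34; this step is among the 34 with the higher barrier; in SMD acetonitrile raises this step's barrier. B3LYP-D3(BJ)/def2-SVP puts this step's gas-phase barrier too low: on the same geometries ωB97M-V/def2-TZVP gives 32.3 kcal/mol.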